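In `C[C:1](=O)[N:3](C)/[C:7](C)=[N:4]/c1cccnc1>>C[C:1](=O)[N:4](c1cccnc1)/[C:7](C)=[N:3]/C`, the left-hand structure has an acetyl group and a methyl group on N3. N3 is also joined to C7, which bears a methyl group of its own and is double-bonded to N4, and N4 carries a pyridyl ring. In the right-hand structure the acetyl group and the pyridyl ring both stand on N4, while N3 bears only its methyl group and is double-bonded to C7. As drawn, from left to right, this step is a 1,3-shift of an acyl group between the two nitrogens of an amidine. The C1-N4 bond forms and the C1-N3 bond breaks, while N3-C7 rises to a double bond and C7-N4 drops to a single bond.

The forecaster reasoned that the lone pair on N4 would attack C1 in a single passage through a ring of C1, N3, C7 and N4. The forecaster argued that this geometry would force poor orbital overlap and would disturb the amide of the reactant. A costly step should result, and the forecaster judged that the nearby nitrogen would offset this only in part. For the two ends, the forecaster argued that the reactant would gain from a normal amide at its alkyl nitrogen and from conjugation of the pyridyl ring with the double bond between C7 and N4. In the product the pyridyl ring should compete for the lone pair of N4 and weaken the amide. The imine of the product would lose its aryl conjugation. The forecaster concluded that the product should lie above the reactant.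

Energies are given in electronic energy at ωB97M-V/def2-TZVP//B3LYP-D3(BJ)/def2-SVP in the gas phase, unless something else is named, and a barrier is counted from the minimum at the reactant end of the path. For the saddle point between the two structures, the calculation gives a barrier in electronic energy above the minimum at the reactant end of the path at ωB97M-V/def2-TZVP//B3LYP-D3(BJ)/def2-SVP in the gas phase that comes to 30.8 kcal/mol. The blind forecast of 30.0 kcal/mol for the barrier in electronic energy above the minimum at the reactant end of the path at ωB97M-V/def2-TZVP//B3LYP-D3(BJ)/def2-SVP in the gas phase was 0.8 kcal/mol too low, which counts as a hit.

The same geometries also go through other levels. Side by side, the barrier in electronic energy above the minimum at the reactant end of the path in the gas phase, always with the saddle point and the minima on both sides as optimised at B3LYP-D3(BJ)/def2-SVP, comes to 29.6 kcal/mol at B3LYP-D3(BJ)/def2-SVP, 30.2 kcal/mol at B3LYP-D3(BJ)/6-31G(d), 29.5 kcal/mol at B3LYP-D3(BJ)/def2-TZVP, 29.8 kcal/mol at ωB97X-D/6-311+G(d,p) and 30.8 kcal/mol at ωB97M-V/def2-TZVP. With one change of basis set, set against B3LYP-D3(BJ)/def2-SVP, B3LYP-D3(BJ)/6-31G(d)//B3LYP-D3(BJ)/def2-SVP moves the barrier, counted from the minimum at the reactant end of the path, by 0.6 kcal/mol, which counts as about the same, both in electronic energy in the gas phase. With a second change of basis set, set against B3LYP-D3(BJ)/def2-SVP, B3LYP-D3(BJ)/def2-TZVP//B3LYP-D3(BJ)/def2-SVP moves the barrier, counted from the minimum at the reactant end of the path, by 0.1 kcal/mol, which counts as about the same, both in electronic energy in the gas phase. With a change of both functional and basis set, set against B3LYP-D3(BJ)/def2-SVP, ωB97X-D/6-311+G(d,p)//B3LYP-D3(BJ)/def2-SVP moves the barrier, counted from the minimum at the reactant end of the path, by 0.2 kcal/mol, which counts as about the same, both in electronic energy in the gas phase.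

The step carries a reaction energy in electronic energy between the minima at the two ends of the path at B3LYP-D3(BJ)/def2-SVP in the gas phase that comes to 5.5 kcal/mol. It also carries a reaction energy in electronic energy between the minima at the two ends of the path at ωB97M-V/def2-TZVP//B3LYP-D3(BJ)/def2-SVP in the gas phase that comes to 4.3 kcal/mol. The blind forecast of 3.0 kcal/mol for the reaction energy in electronic energy between the minima at the two ends of the path at ωB97M-V/def2-TZVP//B3LYP-D3(BJ)/def2-SVP in the gas phase was 1.3 kcal/mol too low, which counts as a hit.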